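A: How far is the barrier of this step corrected, and what margin do I keep on a further one like it?

B: In `CN[C:7](=[O:2])[N:6](C)[CH3:5]>>CN/[C:7]([O:2][CH3:5])=[N:6]\C`, O2-C5 has to form and N6-C5 has to break. In this step, as in every member of its class, a carbon-oxygen bond forms, a carbon-nitrogen bond breaks, a carbon-nitrogen single bond becomes a double bond and a carbon-oxygen double bond becomes a single bond; the members are steps that start from one molecule, all from two public data sets and recomputed here. Of a structure only the changing bonds, and which of them have an atom in common, decide on membership; 10 non-hydrogen atoms is the largest member's size.

Start with the reactant, a urea with three methyl groups. Its carbonyl carbon C7 is double-bonded to O2 and single-bonded to two nitrogens. One of these is N6, which bears two methyl groups: C5 and a second, unlabelled one. The other nitrogen bears one methyl group and one hydrogen. O2 has C7 as its sole neighbour. At the saddle point the reacting atoms C7, O2, C5 and N6 form a ring of four atoms. In the same step, C7-N6 rises to a double bond and C7-O2 drops to a single bond. The product is an isourea: O2 now bears C5 as a methyl group, and N6 is left with one methyl group.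

B3LYP-D3(BJ)/def2-SVP, gas phase, for energies, geometries and harmonic frequencies alike; in this class one molecule passes through the saddle point, and both barriers count from the minimum at the reactant end of the path. To the electronic barrier is added the change in zero-point energy, the energy that a molecule's vibrations keep even at absolute zero. This step's barrier is 75.7 kcal/mol in electronic energy and 73.2 kcal/mol with zero-point energy: a correction of -2.5 kcal/mol. Four in five of 111 counted steps of the class show a correction from -2.8 kcal/mol to -1.6 kcal/mol, median -2.5 kcal/mol; this step's correction lies inside that range. Taking 2.5 kcal/mol off the electronic barrier of each of these steps gave the one with zero-point energy to within 0.9 kcal/mol in at least four cases in five: the margin to keep. 75.7 kcal/mol less 2.5 kcal/mol leaves 73.2 kcal/mol; computed: 73.2 kcal/mol; the gap, 0.0 kcal/mol, lies inside the margin.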